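Question: how does the amino group of `C=C(C)N` pass to `C/C=C\O` while the two carbon skeletons are joined, where on the path does the transition state lie, and how high is the barrier?

Start from the drawn structures. In `C=[C:5](C)[NH2:3]`, C5 carries the amino nitrogen N3, a methyl group and a terminal methylene group bound to it by a double bond. In `C/[CH:8]=[CH:1]\O`, C1 carries the hydroxyl group and C8 carries a methyl group, and these two carbons share a double bond. The product `C=[C:5](C)[CH:8](C)[CH:1](O)[NH2:3]` still has the methylene double bond at C5. To get there, C5-C8 forms and N3-C1 forms, while C5-N3 breaks. C1-C8 drops to a single bond. The reacting atoms C5, C8, C1 and N3 close a ring of four atoms at the transition state.

From the structures alone, the forecaster reasoned that the forming and breaking bonds of a four-centre exchange could not all be aligned at once, so it expected a high barrier. It thought that both carbons of the new carbon-carbon bond were electron-rich, so their encounter should be unattractive, though it was probably mistaken about C5, since the amino group enriches the terminal methylene carbon instead. The forecaster argued that closing the carbon-carbon bond would build positive charge on the carbon next to the hydroxyl group, and that this charge would then invite the nitrogen across. The carbon-carbon bond was therefore expected to change before the new carbon-nitrogen bond. The nitrogen transfer should then come as a second stage beyond the single transition state. The transition state itself was expected to sit midway along the overall change.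

Now follow the path from the reactant end. Two conventions are needed: energies are given in electronic energy at B3LYP-D3(BJ)/def2-SVP in the gas phase, unless something else is named, and a barrier is counted from the complex of the two partners, and bond orders are Wiberg bond orders in the IAO basis. The thing to look at on the way up is how the two new contacts stand beside the old bond from C5 to nitrogen: 24% into the stretch of the path in which the bonds change, the electronic energy at B3LYP-D3(BJ)/def2-SVP in the gas phase stands at 64.7 kcal/mol above the complex of the two partners; C5-C8 is 2.31 Å long (bond order 0.20), N3-C1 is 1.81 Å long (0.46), C5-N3 is 1.47 Å long (0.95). The top of the path is found as a barrier of 68.8 kcal/mol in electronic energy above the complex of the two partners at B3LYP-D3(BJ)/def2-SVP in the gas phase. A single-point energy on the same geometries yields a barrier of 67.5 kcal/mol in electronic energy above the complex of the two partners at ωB97M-V/def2-TZVP//B3LYP-D3(BJ)/def2-SVP in the gas phase. On the height, the blind forecast of 44.0 kcal/mol for the barrier in electronic energy above the complex of the two partners at B3LYP-D3(BJ)/def2-SVP in the gas phase lies 24.8 kcal/mol under the calculated value.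

Where is that top located? The transition state lies at 44% of the stretch of the path in which the bonds change. The blind forecast that the transition state would be central holds: judged by how far the bond changes have come, the transition state is central.

Just beyond the top, look again at the same three bonds, above all at the bond that has to be given up: 51% into the stretch of the path in which the bonds change, the electronic energy at B3LYP-D3(BJ)/def2-SVP in the gas phase stands at 68.3 kcal/mol above the complex of the two partners; C5-C8 is 1.91 Å long (bond order 0.59), N3-C1 is 1.57 Å long (0.81), C5-N3 is 1.55 Å long (0.82). For the bond that breaks, the calculation is definite: along the path C5-N3 lags behind C5-C8, and along the path C5-N3 lags behind N3-C1. As to the sequence of the two new bonds, the blind forecast that C5-C8 would change before N3-C1 along the path has the numbers leaning against it: they put N3-C1 ahead, though not by enough on every measure for a firm call. Concerning the number of phases, the forecast that the path would run in two stages does not hold: the path has a single stage.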